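The two reactions share one partner, the aldehyde `[O:6]=[CH:5]Cc1ccoc1`, whose furan ring stands on a methylene group joined to the carbonyl carbon C5. They differ in one group on the diene. In the methylsulfonyl member the reaction as drawn is `CS(=O)(=O)[C:8]([CH:9]=[CH2:4])=[CH2:2].c1cc(C[CH:5]=[O:6])co1>>CS(=O)(=O)[C:8]1=[CH:9][CH2:4][C@@H:5](Cc2ccoc2)[O:6][CH2:2]1`, and in the bromo member it is `Br[C:8]([CH:9]=[CH2:4])=[CH2:2].c1cc(C[CH:5]=[O:6])co1>>Br[C:8]1=[CH:9][CH2:4][C@@H:5](Cc2ccoc2)[O:6][CH2:2]1`. The sulfur of the methylsulfonyl group bears two oxygens and a methyl group and is bonded directly to C8, and in the other member a lone bromine atom occupies that place. Two bonds form, C4-C5 and C2-O6, and the product is a six-membered ring holding O6. C5-O6 drops to a single bond, C4-C9 and C8-C2 each drop to a single bond, and C9-C8 rises to a double bond. C8 itself forms neither new bond, yet it is joined directly to C2, one of the atoms that gains a bond, and to C9, the neighbour of C4.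

The forecaster reasoned that the diene would have to supply electron density to an ordinary aldehyde. It reasoned that positive character would build over C9, C8 and C2. Bromine was thought to withdraw only mildly and, mistakenly, to donate its lone pairs into that cationic fragment; resonance puts an allyl cation's charge on the end carbons, here C9 and C2, and not on the middle carbon C8 or its bromine. The methylsulfonyl group was thought to drain density from C4 and to destabilize positive charge at C2 and, on the same mistaken picture, at C8. The forecaster concluded that electronic factors would dominate. The forecaster expected the bromo member to have the lower barrier by a noticeable gap.

Energies are given in electronic energy at ωB97M-V/def2-TZVP//B3LYP-D3(BJ)/def2-SVP in the gas phase and a barrier is counted from the separated molecules, unless something else is named. The members are compared by their exo transition states, and the endo ones are left out. The blind forecast that the bromo member would have the lower barrier does not hold: the barrier in electronic energy above the separated molecules at ωB97M-V/def2-TZVP//B3LYP-D3(BJ)/def2-SVP in the gas phase for the methylsulfonyl member, 21.0 kcal/mol, is lower than that for the bromo member, 26.3 kcal/mol. On the size of the difference, the blind forecast of 4.0 kcal/mol for the gap by which the bromo member would lie below the other, both barriers taken in electronic energy above the separated molecules at ωB97M-V/def2-TZVP//B3LYP-D3(BJ)/def2-SVP in the gas phase, came out 9.3 kcal/mol too large. From one member to the other, the barrier in electronic energy above the separated molecules at ωB97M-V/def2-TZVP//B3LYP-D3(BJ)/def2-SVP in the gas phase of the methylsulfonyl member lies 5.3 kcal/mol below that of the bromo member.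

Turning to the saddle points, the charges are IAO charges and the bond orders are of Wiberg's kind, in the IAO basis, at B3LYP-D3(BJ)/def2-SVP. The transition state is central in both members. The bond to look at next is C2-O6, whose carbon is joined to C8. In the optimised structures, C2-O6 at the transition state of the methylsulfonyl member, 1.98 Å, is shorter than that bond at the transition state of the bromo member, 2.02 Å. At the other forming bond, C4-C5 at the transition state of the methylsulfonyl member, 2.09 Å, is longer than that bond at the transition state of the bromo member, 2.05 Å.

The carbon next to the varied group can be read for charge as well, and the two structures carry a charge of -0.11 e on C2 at the transition state of the methylsulfonyl member and a charge of -0.13 e on C2 at the transition state of the bromo member. The two members are about the same in the charge on C4, the charge on C5 and the charge on O6, all at the transition state.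

Where each step ends comes next. The methylsulfonyl member comes to a reaction energy of -30.6 kcal/mol in electronic energy between the separate, relaxed molecules of the two sides at ωB97M-V/def2-TZVP//B3LYP-D3(BJ)/def2-SVP in the gas phase for the methylsulfonyl member. The bromo member shows a reaction energy of -29.6 kcal/mol in electronic energy between the separate, relaxed molecules of the two sides at ωB97M-V/def2-TZVP//B3LYP-D3(BJ)/def2-SVP in the gas phase for the bromo member.

A last comparison returns to the two barriers, and here the barrier in electronic energy above the separated molecules at B3LYP-D3(BJ)/def2-SVP in the gas phase for the methylsulfonyl member, 16.1 kcal/mol, is lower than that for the bromo member, 20.8 kcal/mol.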